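The question is what happens along the path of the reaction `[H]/N=C(/C)[C:8]1(N)[CH2:1][O:3][CH2:9]1>>[H]/N=C(/C)[C:8](N)=[CH2:9].[O:3]=[CH2:1]`, and how high its barrier is.

Four bonds have to change. C8-C1 breaks and C9-O3 breaks. C8-C9 rises to a double bond, and C1-O3 rises to a double bond. Each pair that ends up doubly bonded is already joined by a single bond in the reactant, so the answer has no new pair of atoms to account for.

Now the structures. The reactant `[H]/N=C(/C)[C:8]1(N)[CH2:1][O:3][CH2:9]1` holds a four-membered ring of three carbons and one oxygen, with the atoms in the order C8, C1, O3, C9. O3 stands between the two methylene carbons C1 and C9. C8 is the ring atom that bears the substituents: an amino group and a side-chain carbon, which in turn carries a methyl group and an imine nitrogen with its hydrogen. The two bonds that break lie on opposite sides of the ring, so the ring is cut into two pairs of atoms. C8 and C9 stay together in `[H]/N=C(/C)[C:8](N)=[CH2:9]`, which keeps the amino group and the side chain on C8. C1 and O3 leave together as `[O:3]=[CH2:1]`. Counting neighbours gives the same picture: C8 has four in the reactant and three in the product, and O3 has two in the reactant and one in the product.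

That leaves four open questions. Where along the path does the transition state lie? How high is the barrier? In how many stages do the bonds change? And where on the path is each of the two breaking bonds half changed?

Two conventions apply to all that comes next. Here energies are given in electronic energy at B3LYP-D3(BJ)/def2-SVP in the gas phase, unless something else is named, and a barrier is counted from the minimum at the reactant end of the path. Likewise, the bond orders are of Wiberg's kind, in the IAO basis and the charges are IAO charges.

The path can now be followed from the reactant end. In the calculation the atoms to watch are those of the ring: at 7% of the stretch of the path in which the bonds change the electronic energy at B3LYP-D3(BJ)/def2-SVP in the gas phase is 22.9 kcal/mol above the minimum at the reactant end of the path, with C8-C1 at 1.68 Å (bond order 0.90), C9-O3 at 1.70 Å (0.88).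

The next place to look at is the top of the energy profile, with the same two ring bonds in view. The reacting atoms form a ring of four atoms in this transition state. The transition state lies at 58% of the stretch of the path in which the bonds change. The ring there has at 58% of the stretch of the path in which the bonds change the electronic energy at B3LYP-D3(BJ)/def2-SVP in the gas phase is 64.1 kcal/mol above the minimum at the reactant end of the path, with C8-C1 at 1.99 Å (bond order 0.43), C9-O3 at 2.03 Å (0.38). At 58% of that stretch the path is not yet at its end: the energy there lies 67.6 kcal/mol above the minimum at the product end of the path. The step has a reaction energy of -3.5 kcal/mol in electronic energy between the minima at the two ends of the path at B3LYP-D3(BJ)/def2-SVP in the gas phase.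

How high, then, is the barrier? For the height of the step, the calculation arrives at a barrier of 64.1 kcal/mol in electronic energy above the minimum at the reactant end of the path at B3LYP-D3(BJ)/def2-SVP in the gas phase. Beside it stands a barrier of 67.8 kcal/mol in electronic energy above the minimum at the reactant end of the path at ωB97M-V/def2-TZVP//B3LYP-D3(BJ)/def2-SVP in the gas phase.

As to the place of the saddle point, judged by how far the bond changes have come, the transition state is central. As to the stages, along the path the bonds change in one stage. For the two breaking bonds taken one by one, C8-C1 is half changed at 56% of the stretch of the path in which the bonds change, and C9-O3 is half changed at 54% of that stretch.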